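Which groups sit at the reacting atoms? The structures carry them: `Cl[C:7]([CH:5]=[C:4]=[O:1])=[O:2].COCC[CH:6]=[O:10]>>COCC[C@H:6]1[O:2][C:7](Cl)=[CH:5][C:4](=[O:1])[O:10]1`.

As drawn, from left to right, this step is a [4+2] cycloaddition of an alpha-oxoketene with a carbonyl compound to a 1,3-dioxin-4-one.

What is the molecule on the left? `[O:1]=[C:4]=[CH:5][C:7](=[O:2])Cl` is a ketene: C4 has double bonds to O1 and to C5. C5 bears one hydrogen and joins C7, an acid chloride carbon that carries chlorine and a double bond to O2.

What is its partner? `COCC[CH:6]=[O:10]` is an aldehyde. Its carbon, C6, bears one hydrogen, a double bond to O10 and a two-carbon chain that ends in a methoxy group.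

What stands on the product side? `COCC[C@@H:6]1[O:10][C:4](=[O:1])[CH:5]=[C:7](Cl)[O:2]1` is one molecule with a ring of six atoms: C6, O2, C7, C5, C4 and O10. C4 carries O1 as a carbonyl oxygen, and C7 carries chlorine. C6 bears hydrogen and the methoxy chain between its two ring oxygens, and it is a stereocentre, drawn with one configuration.

Which bonds are new? Two bonds form: O2-C6 and C4-O10.

Which bonds are gone? None breaks as drawn. C6-O10 drops to a single bond. O2-C7 drops to a single bond. C5-C4 drops to a single bond. C7-C5 rises to a double bond.

Only the level of the energy changes: the geometries are those of B3LYP-D3(BJ)/def2-SVP; each reaction energy is taken between the separate, relaxed molecules of the two sides; all energies are electronic energies in the gas phase.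

At B3LYP/def2-SVP this step's reaction energy is -18.6 kcal/mol; at B3LYP-D3(BJ)/def2-SVP it is -23.7 kcal/mol, a shift of -5.1 kcal/mol.

In this class, with 473 steps counted, the median shift is -6.1 kcal/mol, with eight of ten between -7.6 kcal/mol and -4.3 kcal/mol; among those counted, this step lies inside that span.

For a further step of this class, its reaction energy at B3LYP/def2-SVP less 6.1 kcal/mol stands for the one at B3LYP-D3(BJ)/def2-SVP; the margin is 1.8 kcal/mol, as far as that span reaches from the median; such a margin covers the move from one level to the other and says nothing of the error left at the second.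

This step by the rule: -18.6 kcal/mol less 6.1 kcal/mol comes to -24.7 kcal/mol, where B3LYP-D3(BJ)/def2-SVP gives -23.7 kcal/mol; 1.0 kcal/mol apart, inside the margin.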